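The forecaster had the two structures, the list of bonds that change, the level and the medium in front of it, and it saw no number from the calculation. Partner A is `C[CH-:6]/[NH+:2]=[N:7]\O`, which bears N2, C6 and N7, and partner B is `C[CH3:4]`, which bears C4 and H4. Partner A carries a negative formal charge on C6 and a positive one on N2. N2 is double-bonded to N7, and N7 bears a hydroxyl group. Partner B holds only carbon and hydrogen, two methyl groups joined by a single bond. In this step C6-C4 forms, N7-H4 forms and C4-H4 breaks, so the two ends of partner A take up the two fragments of one bond of partner B. The product is an open chain in which C6 bears N2, N2 bears N7, and N7 still bears its hydroxyl group.

The forecaster reasoned that partner B would offer no help. It thought that C4-H4 would be strong and nonpolar, with no neighbouring group to polarize it. It argued that the hydrogen would bring neither hydride nor proton character and that C4 would not be electrophilic. It also reasoned that partner A would be settled by delocalization between C6 and N7 and by the hydroxyl lone pair. It concluded that partner A would not be especially hungry for a partner. The forecaster expected C4-H4 to have to stretch before either new bond could pay for it. From this it guessed a barrier height above the complex of the two partners. The forecaster expected the hydrogen transfer to have gone ahead at the saddle, and it guessed a length for C4-H4 on that reasoning. The forecaster thought that making a carbon-carbon bond at a saturated centre would be demanding, and it guessed a length for C6-C4 from that. It concluded that a saddle with one bond partly broken and the new carbon-carbon bond partly formed should be central.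

Now to the calculation. In it, the path runs in one stage. For the energies, energies are given in electronic energy at ωB97M-V/def2-TZVP//B3LYP-D3(BJ)/def2-SVP in the gas phase, unless something else is named, and a barrier is counted from the complex of the two partners. The first figure for the climb is a 45.9 kcal/mol barrier in electronic energy above the separated molecules at B3LYP-D3(BJ)/def2-SVP in the gas phase. The figure to judge the step by is a 45.9 kcal/mol barrier in electronic energy above the complex of the two partners at ωB97M-V/def2-TZVP//B3LYP-D3(BJ)/def2-SVP in the gas phase. The blind forecast of 50.0 kcal/mol for the barrier in electronic energy above the complex of the two partners at ωB97M-V/def2-TZVP//B3LYP-D3(BJ)/def2-SVP in the gas phase lies 4.1 kcal/mol over the calculated value. Over the whole step the calculation has a -32.6 kcal/mol reaction energy in electronic energy between the minima at the two ends of the path at ωB97M-V/def2-TZVP//B3LYP-D3(BJ)/def2-SVP in the gas phase.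

Where does the cost of the climb sit? The step takes 39.1 kcal/mol of electronic energy to distort partner A into its transition-state shape at B3LYP-D3(BJ)/def2-SVP in the gas phase. It also takes 31.7 kcal/mol of electronic energy to distort partner B into its transition-state shape at B3LYP-D3(BJ)/def2-SVP in the gas phase. Against those two costs stands an electronic interaction energy of -24.8 kcal/mol between the two distorted partners at the transition state at B3LYP-D3(BJ)/def2-SVP in the gas phase. On the orbital side, the gap from the HOMO of partner B to the LUMO of partner A at B3LYP-D3(BJ)/def2-SVP, 9.3 eV, is larger than the gap from the HOMO of partner A to the LUMO of partner B at B3LYP-D3(BJ)/def2-SVP, 6.2 eV.

Then the bonds themselves. The calculation shows C4-H4 measuring 1.10 Å at the reactant end of the path and C4-H4 measuring 1.40 Å at the transition state. The forecast of 1.40 Å for C4-H4 is exactly the calculated value and counts as a hit. For the new link between the carbons, the optimised structure has C6-C4 measuring 2.43 Å, with C6-C4 measuring 1.54 Å at the product end of the path. The blind forecast of 2.15 Å for C6-C4 at the transition state is 0.28 Å shorter than the calculated value. The hydrogen's new partner gives N7-H4 measuring 1.30 Å and N7-H4 measuring 1.02 Å at the product end of the path.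

One definition is needed for the last question: by bond order is meant the Wiberg bond order in the IAO basis, by charge the IAO charge, at B3LYP-D3(BJ)/def2-SVP. The structure carries a bond order of 0.35 for C6-C4 at the transition state, a bond order of 0.46 for N7-H4 and a bond order of 0.47 for C4-H4. C6-C4 stands at 35% of its change in bond order; N7-H4 stands at 51% of its change in bond order; C4-H4 stands at 51% of its change in bond order. The three forming and breaking bonds have made 46% of their change in bond order on average, and the structure has a synchronicity of 0.89 at the transition state. The blind forecast that the transition state would be central holds: this is a central transition state.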